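The forecaster in this case could see the structures, the bonds that change, the level of theory, the medium and the question asked; it could see no number from the calculation. The reaction as drawn is `CS(=O)(=O)[N:5]=[N+:1]=[N-:7].C[C:9]#[CH:3]>>CS(=O)(=O)[n:5]1[n:1][n:7][cH:3][c:9]1C`. The step drawn here, read from left to right, is a 1,3-dipolar cycloaddition of an azide to an alkyne. Partner A is `CS(=O)(=O)[N:5]=[N+:1]=[N-:7]`, which bears N1, N5 and N7, and partner B is `[CH:3]#[C:9]C`, which bears C3 and C9.

In the azide the chain of nitrogens runs N5, N1, N7, and N5 carries the sulfonyl group. In the alkyne, C9 carries the methyl group and C3 carries the hydrogen. Two bonds form, N5-C9 and N7-C3, and they close a product ring of five atoms: N5, N1, N7, C3 and C9. The methyl group and the sulfonyl group end up on neighbouring ring atoms. What the drawings leave open is how far these contacts have closed at the transition state and how high that point lies.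

The forecaster reasoned that the sulfonyl group would withdraw electron density from the azide and lower its empty orbital. It reasoned that the filled orbital of the alkyne would donate into that empty orbital. The forecaster expected C3 to carry the larger share of the filled orbital. The strongest contact should then develop between N7 and C3. The forecaster expected the methyl group on C9 to resist the approach of N5. An unequal transition state should result, with N7-C3 clearly shorter than N5-C9. The forecaster reasoned that bringing two molecules together would add a penalty in free energy through lost translational and rotational freedom. It argued that the orientation with the substituted ends facing each other should be somewhat slower than the alternative orientation. It concluded that the barrier would sit toward the upper end of the range expected for this kind of step. The forecaster judged that an organised ring with bonds still distant from their final lengths would be a central transition state.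

The computed path can now be followed through its saddle point. Along the path the bonds change in one stage. That saddle point has a single imaginary frequency of 397i cm-1. Of the stretching of the two forming bonds in the imaginary mode, N7-C3 makes up 70%. The optimised structure has N5-C9 measuring 2.29 Å at the transition state. The forecast of 2.30 Å for N5-C9 proved 0.01 Å too long, which counts as a hit. The second new bond shows N7-C3 measuring 2.09 Å. The forecast of 2.15 Å for N7-C3 proved 0.06 Å too long, which counts as a hit. Beside these lengths stand N5-C9 measuring 1.37 Å at the product end of the path and N7-C3 measuring 1.37 Å.

Lengths give one view of the saddle point, and the electron count between the atoms gives another. Bond orders are Wiberg bond orders in the IAO basis and charges are IAO charges, at B3LYP-D3(BJ)/def2-SVP. The bond order of N5-C9 at the transition state, 0.22, is smaller than that of N7-C3, 0.35. The bonds inside the two partners show N5-N1 with a bond order of 1.38 at the transition state, N1-N7 with a bond order of 2.13 and C9-C3 with a bond order of 2.51. N5-C9 has covered 18% of the way to its product bond order, and N7-C3 has covered 26% of the way to its product bond order. The two forming bonds have made 22% of their change in bond order on average. The blind forecast that the transition state would be central does not hold: this is an early transition state.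

There remains the question of energy. What follows is free energy (low modes after Grimme, 1 M) at ωB97M-V/def2-TZVP on geometries from B3LYP-D3(BJ)/def2-SVP in the gas phase, with each barrier counted from the separated molecules, wherever nothing else is named. For the step as a whole the calculation arrives at a reaction energy that comes to -50.1 kcal/mol between the separate, relaxed molecules of the two sides, in free energy (low modes after Grimme, 1 M) at ωB97M-V/def2-TZVP//B3LYP-D3(BJ)/def2-SVP in the gas phase. Reaching the geometry of the saddle point has its price for each molecule: the electronic distortion energy of partner A at B3LYP-D3(BJ)/def2-SVP in the gas phase, 23.1 kcal/mol, is larger than that of partner B, 7.5 kcal/mol. Against that price stands an electronic interaction energy of -18.0 kcal/mol between the two distorted partners at the transition state at B3LYP-D3(BJ)/def2-SVP in the gas phase. The electronic profile carries a 12.7 kcal/mol barrier above the separated molecules, in electronic energy at B3LYP-D3(BJ)/def2-SVP in the gas phase. The free-energy profile carries a 29.8 kcal/mol barrier above the separated molecules, in free energy (low modes after Grimme, 1 M) at ωB97M-V/def2-TZVP//B3LYP-D3(BJ)/def2-SVP in the gas phase. The blind forecast of 28.0 kcal/mol for the barrier in free energy (low modes after Grimme, 1 M) above the separated molecules at ωB97M-V/def2-TZVP//B3LYP-D3(BJ)/def2-SVP in the gas phase proved 1.8 kcal/mol too low, which counts as a hit.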